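In `C/[CH:8]=[CH:1]/[CH2:4][B:3](C)C>>C[C@H:8]([CH:1]=[CH2:4])[B:3](C)C`, B3-C8 is the bond to be formed and B3-C4 the bond to be broken. As drawn, from left to right, this step is a 1,3-borotropic shift of an allylboron compound. Reactant and product are isomers, both neutral and acyclic as drawn. The reactant is built on a chain of four carbon atoms with a boron atom at one end. An unlabelled methyl group starts the chain and is attached to C8. C8 carries one hydrogen and is joined by a double bond to C1, which also carries one hydrogen. This double bond is drawn trans: the methyl group on C8 and the methylene carbon C4 on C1 stand on opposite sides of it. C4 carries two hydrogens and is joined by single bonds to C1 and B3. The boron atom B3 bears two further methyl groups, so it has three carbon neighbours and no other substituent. C8, C1 and C4 make up the allyl unit, with B3 attached at its C4 end. B3-C8 forms at the carbon that carries the methyl group, and B3-C4 breaks at the methylene carbon. In the same step, C4-C1 rises to a double bond and C1-C8 drops to a single bond. None of the three methyl groups belongs to a bond that changes. New in the product is the attachment of boron at C8, which now bears B3, a methyl group, C1 and one hydrogen. These four different substituents make C8 a stereocentre, drawn as a single configuration. The new double bond ends in the methylene carbon C4, so no trans or cis label applies to it. B3LYP-D3(BJ)/def2-SVP for energies, geometries and harmonic frequencies alike, an ideal gas at 298.15 K and 1 atm; in this class one molecule passes through the saddle point, and barriers count from the reactant at its lowest located minimum. From electronic to Gibbs free energy a barrier adds three changes: zero-point energy, thermal enthalpy, and entropy times minus the temperature. The barrier goes from 15.3 kcal/mol in electronic energy to 18.7 kcal/mol in free energy: by +3.4 kcal/mol. By itself the entropy term is +3.5 kcal/mol: on one molecule's way to the saddle point, translation and nearly all rotation stay as they were. 131 reactions counted for the class: a median correction of +2.8 kcal/mol, four in five between +1.4 kcal/mol and +4.1 kcal/mol; here it lies inside that range. Among these reactions a correction of +2.8 kcal/mol brought the electronic barrier to the one in free energy, within a margin of 1.4 kcal/mol, in at least four cases in five. Here: 15.3 kcal/mol plus 2.8 kcal/mol makes 18.1 kcal/mol, against 18.7 kcal/mol computed: 0.6 kcal/mol apart, inside the margin.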